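What can be read off the drawing alone, and what cannot? The step as drawn is `O=[C:9]([CH:7]=[N+:1]=[N-:8])[CH2:2]Cc1ccncc1>>[N:8]#[N:1].O=[C:9]=[CH:7][CH2:2]Cc1ccncc1`. C9 is a carbonyl carbon: it carries the oxygen and is bonded to C7 and to C2. C7 carries one hydrogen and the diazo group, in which N1 is bonded to C7 and bears the formal positive charge, while N8 stands at the far end and bears the formal negative charge. C2 is a methylene carbon. Behind it the chain runs through one further methylene group to a pyridine ring, attached at the ring carbon opposite the ring nitrogen. That ring has six atoms, and no bond in it stands among those that change.

Now compare the two sides. C2 is bonded to C9 on the left and to C7 on the right, so C2-C9 breaks and the new bond C2-C7 forms. C7-N1 breaks as well, and N1 and N8 leave as the nitrogen molecule, where N1-N8 is drawn as a triple bond. C9-C7 rises to a double bond, and C9 keeps its oxygen. As drawn, from left to right, this step is a Wolff rearrangement.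

The drawing lists the changes and stops there. It leaves three things to be established. How high is the barrier? Where on the path does the transition state lie? And do the bonds change together or one after the other? Answering these requires two conventions. Barriers are counted from the minimum at the reactant end of the path; unless something else is named they are given in electronic energy, in the gas phase, at B3LYP-D3(BJ)/def2-SVP. Charges are IAO charges and bond orders are Wiberg bond orders in the IAO basis.

The atom to watch is C7, which holds N1 on one side and has to receive C2. In the calculation, 25% into the stretch of the path in which the bonds change, the electronic energy at B3LYP-D3(BJ)/def2-SVP in the gas phase stands at 42.4 kcal/mol above the minimum at the reactant end of the path; C2-C7 is 2.32 Å long (bond order 0.10), C2-C9 is 1.57 Å long (0.86), C7-N1 is 1.93 Å long (0.46).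

How high is the summit of the path? The calculation finds a barrier in electronic energy above the minimum at the reactant end of the path at B3LYP-D3(BJ)/def2-SVP in the gas phase that comes to 44.2 kcal/mol. Beside it stands a barrier in electronic energy above the minimum at the reactant end of the path at ωB97M-V/def2-TZVP//B3LYP-D3(BJ)/def2-SVP in the gas phase that comes to 35.2 kcal/mol.

A height alone leaves the position open, so the sceptic's next demand is a location. The transition state comes at 37% of the stretch of the path in which the bonds change, and judged by how far the bond changes have come, the transition state is central.

What of the sequence, then? Three bonds are in play, and the question is how the loss of nitrogen stands relative to the movement of C2. Along the path C2-C7 lags behind C7-N1, and along the path C2-C9 lags behind C7-N1. Does the path, then, divide into separate stages? Along the path the bonds change in one stage.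

One check remains, and it concerns the carbon skeleton. Has C2 arrived at C7, and what is left of its bond to C9? Here the three distances need reading once more, along with the energy. Then, 97% into the stretch of the path in which the bonds change, the electronic energy at B3LYP-D3(BJ)/def2-SVP in the gas phase stands at 0.8 kcal/mol below the minimum at the reactant end of the path; C2-C7 is 1.58 Å long (bond order 0.90), C2-C9 is 2.14 Å long (0.09), C7-N1 is 2.93 Å long (0.00). The point at 97% of that stretch is not the path's end: its energy stands 22.9 kcal/mol above the minimum at the product end of the path. The calculation gives a reaction energy in electronic energy between the minima at the two ends of the path at B3LYP-D3(BJ)/def2-SVP in the gas phase that comes to -23.7 kcal/mol. On the same geometries the more reliable ωB97M-V/def2-TZVP gives this step a reaction energy of -33.4 kcal/mol.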